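`COc1cccc(C2([S@@H+:9][SiH2-:1])CC2)c1>>COc1cccc(C2([S:9][SiH3:1])CC2)c1`

`CC(C)(C)C1([S@@H+:9][SiH2-:1])CC1>>CC(C)(C)C1([S:9][SiH3:1])CC1`

The pair shown is made of two reactions of a single class: each time, from left to right as drawn, a shift of a hydrogen from sulfur to silicon in the Lewis adduct of a silylene with a single thiol molecule, the second half of the insertion into the S-H bond, computed in the gas phase.

The single change from one member to the other is one group: a 3-methoxyphenyl group in the 3-methoxyphenyl member, a tert-butyl group in the tert-butyl member. On the left-hand side of both reactions, S9 has three bonds, to H9, to Si1 and to a carbon of the cyclopropane ring, and it bears a formal positive charge. Si1 there bears a formal negative charge and has two hydrogens besides its bond to S9. On the right-hand side both formal charges are gone. S9 now has two bonds, to that ring carbon and to Si1, and Si1 carries three hydrogens, the former H9 among them. In both members, Si1-H9 forms, a bond the left-hand side lacks, and S9-H9 breaks. Now the place of the changed group, the same on each side: it is bonded to the ring carbon that carries S9. It stands on no atom whose bonds change and next to none. That ring carbon separates it from S9, and two atoms, the ring carbon and S9, lie between it and Si1.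

Both reaction energies are defined alike: the difference between the reactant and the product, each at its lowest located minimum, with the left-hand side subtracted; the four reaction energies are electronic energies, computed at B3LYP-D3(BJ)/def2-SVP; structures are not part of the comparison: reactants and products are the gas-phase ones in both media; lower means further towards the negative; at 1.0 kcal/mol or less apart, two reaction energies are too close to call.

The 3-methoxyphenyl member has a reaction energy of -43.3 kcal/mol in the gas phase, the tert-butyl member one of -42.0 kcal/mol: a difference of 1.3 kcal/mol, and the 3-methoxyphenyl member lies lower.

For the reaction energy in a conductor-like polarizable continuum model of acetonitrile the calculation returns -39.5 kcal/mol for the 3-methoxyphenyl member and -38.2 kcal/mol for the tert-butyl member: the 3-methoxyphenyl member is lower in reaction energy by 1.3 kcal/mol.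

The difference, the tert-butyl member's reaction energy less the 3-methoxyphenyl member's, is itself a reaction energy: that of a formal exchange, the tert-butyl member's reaction run forwards and the 3-methoxyphenyl member's run backwards.

The shifts from the gas phase to the conductor-like model of acetonitrile are +3.8 kcal/mol (the 3-methoxyphenyl member) and +3.8 kcal/mol (the tert-butyl member); the difference is +1.3 kcal/mol both times: unchanged to the tenth.

In this class, where 123 pairs of 117 reactions are counted, by size, reaction energies shift by 4.3 kcal/mol in the median and differences change by 0.5 kcal/mol; eight in ten differences change by no more than 0.9 kcal/mol; for the 60 pairs that can be ranked in the gas phase, the ranking in the conductor-like model of acetonitrile is the same in 38, reversed in none and too close to call in 22; this pair is one of the pairs counted for the class.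

For one more pair from the class, the difference in the conductor-like model of acetonitrile can be put equal to the one in the gas phase, a rule that is off by 0.9 kcal/mol or less eight times out of ten; the lower member stays the lower in 38 of 60 pairs that can be ranked; one reaction energy alone shifts by 4.3 kcal/mol in the median, at least double the 0.5 kcal/mol of a difference; the 0.9 kcal/mol reflects how the differences scatter, not how accurate the continuum model is.

The rule holds exactly here: the difference is the same to the tenth at both settings; the ranking is the same both times: the 3-methoxyphenyl member lies lower in the gas phase and in the conductor-like model of acetonitrile.

How often such an estimate holds was counted on some computed cases of the class; for further cases it may hold less often.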